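`CC(=O)O[C:6]([CH:7]=[CH2:4])=[CH2:3].COC(=O)C[CH:5]=[O:9]`

On C6 of one molecule sits an acetoxy group, and C6 has two carbon neighbours: the methylene end C3 and C7, which carries the methylene end C4. In the other molecule C5 is an aldehyde carbon, double-bonded to O9, and beside it stands a methylene group bearing the methyl ester group. The step as drawn is `CC(=O)O[C:6]([CH:7]=[CH2:4])=[CH2:3].COC(=O)C[CH:5]=[O:9]>>COC(=O)C[C@@H:5]1[CH2:4][CH:7]=[C:6](OC(C)=O)[CH2:3][O:9]1`.

The step drawn here, read from left to right, is a hetero-Diels-Alder reaction of a diene with a heterodienophile.

Which bonds change? Two bonds form, C4-C5 and C3-O9, and the product holds a ring of six atoms: C5, C4, C7, C6, C3 and O9. In the drawn product C7-C6 rises to a double bond, while C4-C7, C6-C3 and C5-O9 each drop to a single bond. At the transition state the reacting atoms form a ring of six atoms, and its shape is endo.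

How high is the barrier of this one saddle point? How far does its number move with the kind of energy, and how far with the level of theory? Where does the step end?

The setting, unless another is named: electronic energy, ωB97M-V/def2-TZVP//B3LYP-D3(BJ)/def2-SVP, the gas phase, with a barrier measured from the separated molecules. For the climb to the saddle point, the calculation finds a barrier of 23.5 kcal/mol in electronic energy above the separated molecules at ωB97M-V/def2-TZVP//B3LYP-D3(BJ)/def2-SVP in the gas phase.

What happens once vibrations enter? Zero-point energy is the energy of vibration that a molecule retains at absolute zero. Including this term brings a barrier of 25.7 kcal/mol in electronic energy with zero-point energy above the separated molecules at ωB97M-V/def2-TZVP//B3LYP-D3(BJ)/def2-SVP in the gas phase.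

And the remaining kinds of energy? Enthalpy comes next, with a barrier of 24.6 kcal/mol in enthalpy above the separated molecules at ωB97M-V/def2-TZVP//B3LYP-D3(BJ)/def2-SVP in the gas phase. The harmonic free energy appears as a barrier of 40.3 kcal/mol in free energy (harmonic, 1 atm) above the separated molecules at ωB97M-V/def2-TZVP//B3LYP-D3(BJ)/def2-SVP in the gas phase. The Grimme treatment of the low modes brings a barrier of 40.6 kcal/mol in free energy (low modes after Grimme, 1 atm) above the separated molecules at ωB97M-V/def2-TZVP//B3LYP-D3(BJ)/def2-SVP in the gas phase.

What does the standard state do? The harmonic treatment now gives a barrier of 38.4 kcal/mol in free energy (harmonic, 1 M) above the separated molecules at ωB97M-V/def2-TZVP//B3LYP-D3(BJ)/def2-SVP in the gas phase. The Grimme treatment gives a barrier of 38.7 kcal/mol in free energy (low modes after Grimme, 1 M) above the separated molecules at ωB97M-V/def2-TZVP//B3LYP-D3(BJ)/def2-SVP in the gas phase.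

Now keep the geometries and change the level of theory: how far does the number travel? On the geometries optimised at B3LYP-D3(BJ)/def2-SVP, the saddle point's and those of the minima on both sides, the barrier in electronic energy above the separated molecules in the gas phase comes to 17.3 kcal/mol at B3LYP-D3(BJ)/def2-SVP, 16.3 kcal/mol at B3LYP-D3(BJ)/6-31G(d), 23.9 kcal/mol at M06-2X/def2-TZVP, 18.8 kcal/mol at PBE0-D3(BJ)/def2-TZVP and 23.5 kcal/mol at ωB97M-V/def2-TZVP.

Each of these can also be set against the level that produced the geometries. Going from B3LYP-D3(BJ)/def2-SVP to B3LYP-D3(BJ)/6-31G(d)//B3LYP-D3(BJ)/def2-SVP, in electronic energy in the gas phase, moves the barrier, counted from the separated molecules, by 1.0 kcal/mol: the two values count as about the same. Next, going from B3LYP-D3(BJ)/def2-SVP to PBE0-D3(BJ)/def2-TZVP//B3LYP-D3(BJ)/def2-SVP, in electronic energy in the gas phase, raises the barrier, counted from the separated molecules, by 1.5 kcal/mol. Finally, going from B3LYP-D3(BJ)/def2-SVP to M06-2X/def2-TZVP//B3LYP-D3(BJ)/def2-SVP, in electronic energy in the gas phase, raises the barrier, counted from the separated molecules, by 6.6 kcal/mol.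

Where, then, does the step lead?

The step delivers a -20.9 kcal/mol reaction energy in electronic energy between the minima at the two ends of the path at B3LYP-D3(BJ)/def2-SVP in the gas phase.

The path ends on a -23.0 kcal/mol reaction energy in electronic energy between the minima at the two ends of the path at ωB97M-V/def2-TZVP//B3LYP-D3(BJ)/def2-SVP in the gas phase.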